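`O=C1CC[CH:4]=[C:9]1Br.Clc1ccc([C:7](=[O:10])[O:1][OH:8])cc1`

Look at the two carbons of the ring double bond, C4 and C9, in this drawing, and ask what each one carries: `O=C1CC[CH:4]=[C:9]1Br.Clc1ccc([C:7](=[O:10])[O:1][OH:8])cc1>>O=C1CC[C@@H:4]2[C@@:9]1(Br)[O:8]2.Clc1ccc([C:7]([OH:10])=[O:1])cc1`. As drawn, from left to right, this step is an epoxidation of an alkene by a peracid (the Prilezhaev reaction). What do you find on C9? A bromine atom, and next to it the carbonyl carbon of a ketone. And on C4? One hydrogen, and a methylene carbon. The ketone ring has five atoms, two of them methylene carbons. Now turn to the other molecule on the left. It is a peracid whose benzene ring bears a chlorine atom para to C7. C7 carries O10 by a double bond and O1 by a single bond, O1 is joined to O8, and O8 holds H8. Which atom ends up on the alkene carbons? O8. On the right you have two molecules. One is the epoxide, in which O8 bridges C4 and C9, and the drawing gives both of these carbons as stereocentres. Its epoxide ring has three atoms and shares one edge with the five-membered ketone ring. The other is para-chlorobenzoic acid, with O1 and O10 on C7. Which bonds are new? C4-O8 and C9-O8 form, and so does H8-O10. Which are gone? O8-H8 and O8-O1 break. C4-C9 drops to a single bond. C7-O10 drops to a single bond. O1-C7 rises to a double bond.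

Both levels are run on one set of geometries, from B3LYP-D3(BJ)/def2-SVP; electronic energies in the gas phase are used throughout; by reaction energy is meant the difference between the separate, relaxed molecules of the two sides. At B3LYP-D3(BJ)/def2-SVP this step's reaction energy is -43.4 kcal/mol; at ωB97M-V/def2-TZVP it is -46.1 kcal/mol; the shift is -2.7 kcal/mol. In this class, with 503 steps counted, the shift has its median at -2.0 kcal/mol; -2.8 kcal/mol to -1.4 kcal/mol holds eight of ten; this step, one of those counted, lies inside that span. For a further step of this class, the reaction energy at ωB97M-V/def2-TZVP is estimated as the one at B3LYP-D3(BJ)/def2-SVP less 2.0 kcal/mol, with a margin of 0.8 kcal/mol, that span's farthest reach from its median; such a margin covers the move from one level to the other and says nothing of the error left at the second. For this step the rule yields -43.4 kcal/mol less 2.0 kcal/mol, that is -45.4 kcal/mol; the calculation at ωB97M-V/def2-TZVP has -46.1 kcal/mol, 0.7 kcal/mol away, inside the margin.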